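`C[Si](C)(C)[C@H:6]1[CH:4]=[CH:2][O:9]1>>C[Si](C)(C)/[CH:6]=[CH:4]/[CH:2]=[O:9]`

`N#Cc1ccc([C@H:6]2[CH:4]=[CH:2][O:9]2)cc1>>N#Cc1ccc(/[CH:6]=[CH:4]/[CH:2]=[O:9])cc1`

As drawn, from left to right, either reaction is a four-electron ring opening of a 2H-oxete.

The single change between the two structures is the group on C6: the trimethylsilyl member carries a trimethylsilyl group there, and the 4-cyanophenyl member carries a 4-cyanophenyl group. Each reactant contains a four-membered ring of three carbon atoms and one oxygen atom, with one carbon-carbon double bond in the ring. In both members the ring runs from C6 through C4 and C2 to O9 and back to C6. C6 is the saturated ring carbon and bears one hydrogen beside the varied group. C4 and C2 each bear one hydrogen and share the double bond, while O9 links C2 to C6. In both reactions the O9-C6 bond breaks and the ring opens. As drawn, C2-C4 drops to a single bond, while C4-C6 and O9-C2 each rise to a double bond. The varied group stands directly on C6, an atom of the breaking bond. In the 4-cyanophenyl member, the cyano group stands para to C6 on the benzene ring. Each product is an open-chain unsaturated aldehyde, with C2 and O9 as its carbonyl group and a trans double bond between C4 and C6.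

Either member's barrier starts from the reactant at its lowest located minimum; all barriers here are electronic energies in the gas phase; the energies at both levels rest on the geometries optimised at B3LYP-D3(BJ)/def2-SVP; a gap is called only where it is larger than 1.0 kcal/mol. The barriers at B3LYP/def2-SVP are 25.5 kcal/mol for the trimethylsilyl member and 18.1 kcal/mol for the 4-cyanophenyl member: the 4-cyanophenyl member has the lower barrier, by 7.4 kcal/mol. At B3LYP-D3(BJ)/def2-SVP the barrier is 25.4 kcal/mol for the trimethylsilyl member and 18.1 kcal/mol for the 4-cyanophenyl member: the two lie 7.3 kcal/mol apart, and the 4-cyanophenyl member has the lower barrier. Set against B3LYP/def2-SVP, B3LYP-D3(BJ)/def2-SVP moves the trimethylsilyl member's barrier by -0.1 kcal/mol and the 4-cyanophenyl member's by 0.0 kcal/mol: the gap (the 4-cyanophenyl member's barrier less the trimethylsilyl member's) goes from -7.4 kcal/mol to -7.3 kcal/mol and so moves by 0.1 kcal/mol. With 368 pairs of 264 reactions of this class counted, a gap moves by 0.2 kcal/mol in the median where a barrier moves by 0.5 kcal/mol (sizes alone), and by 0.4 kcal/mol or less in eight pairs of ten; 294 of the pairs have a gap that is called at B3LYP/def2-SVP: at B3LYP-D3(BJ)/def2-SVP the order is kept in 290 of these, turned round in none and too close to call in 4; this pair is one of those counted. As for a further pair of this class, the estimate of the gap at B3LYP-D3(BJ)/def2-SVP is the gap at B3LYP/def2-SVP, to within 0.4 kcal/mol in eight cases of ten; a single barrier is another matter: its median move, 0.5 kcal/mol, is at least twice the gap's, 0.2 kcal/mol; what is counted is what the change of level does to a pair's gap, not the error of either level. Worked on this pair: a move of 0.1 kcal/mol, within the allowance of 0.4 kcal/mol; the pair's order holds: the 4-cyanophenyl member has the lower barrier at B3LYP/def2-SVP and at B3LYP-D3(BJ)/def2-SVP.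

How often such an estimate holds was counted on some computed cases of the class; for further cases it may hold less often.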